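The groups on the reacting atoms can be read from the drawing: partner A is `[CH2-:8]/[N+:7](C)=[CH:5]\[C:6](C)=[O:4]`, which bears O4, C5, C6, N7 and C8, and partner B is `[CH:10]#[C:2]Cl`, which bears C2 and C10. In partner A, C5 carries an acetyl group and a double bond to N7, while C8 is a methylene end on N7, which also bears a methyl group. In partner B, C2 carries the chlorine and C10 carries a hydrogen. The reaction is `C/[N+:7]([CH2-:8])=[CH:5]/[C:6](C)=[O:4].Cl[C:2]#[CH:10]>>C[N:7]1[CH2:8][C:2](Cl)=[CH:10][C@H:5]1[C:6](C)=[O:4]`. As drawn, from left to right, this step is a 1,3-dipolar cycloaddition of an azomethine ylide to an alkyne.

Two bonds form, C5-C10 and C8-C2. C10-C2 is a triple bond in partner B and a double bond in the product, and C5-N7 is a double bond in partner A and a single bond in the product. The product is drawn as a five-membered ring holding one nitrogen, with the chlorine on a ring double bond and the acetyl group on a ring carbon next to that nitrogen. The drawing leaves several questions open. How far apart do the bonding atoms stand at the saddle point? How far has each new bond come there? Which partner gives up charge?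

The optimised saddle point has C5-C10 at 2.59 Å and C8-C2 at 2.33 Å at the transition state. The finished ring has a C5-C10 distance of 1.51 Å at the product end of the path and a C8-C2 distance of 1.50 Å. To follow the bonding itself, note that the charges are IAO charges and the bond orders are of Wiberg's kind, in the IAO basis. C5-C10 stands at 17% of its change in bond order at the transition state, and C8-C2 stands at 25% of its change in bond order. The two forming bonds have made 21% of their change in bond order on average, with a synchronicity of 0.82 at the transition state. The transition state is early, and the path runs in one stage.

What happens to the bonds next to the new ones? Within partner B the calculation has C10-C2 with a bond order of 2.57 at the transition state. Within partner A it has C8-N7 with a bond order of 1.41, C5-C6 with a bond order of 1.16 and C6-O4 with a bond order of 1.69.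

Which way does charge run between the two molecules? In the calculation, partner A has given up 0.13 e of charge at the transition state, and partner B has taken up 0.13 e of charge at the transition state. Atom by atom, partner A shows a charge of -0.26 e on C5 at the reactant end of the path, then a charge of -0.19 e on C5 at the transition state. On partner B the path shows a charge of -0.22 e on C10 at the reactant end of the path, then a charge of -0.25 e on C10 at the transition state.

How high is the barrier? Turning to energies, here the level is B3LYP-D3(BJ)/def2-SVP in the gas phase, energies are told in electronic energy and a barrier is measured from the separated molecules, save where something else is named. In the calculation, the barrier in electronic energy above the separated molecules in the gas phase, always with the saddle point and the minima on both sides as optimised at B3LYP-D3(BJ)/def2-SVP, comes to 2.8 kcal/mol at B3LYP-D3(BJ)/def2-SVP, 8.9 kcal/mol at B3LYP/6-31G(d), 2.0 kcal/mol at PBE0-D3(BJ)/def2-SVP and 7.8 kcal/mol at ωB97X-D/def2-TZVP. Does a continuum medium move this value? The computed answer depends on the model: going from the gas phase to a conductor-like polarizable continuum model of acetonitrile at B3LYP-D3(BJ)/def2-SVP, in electronic energy, raises the barrier, counted from the separated molecules, by 1.8 kcal/mol. With the second model, going from the gas phase to the SMD (solvation model based on density) continuum model of acetonitrile at B3LYP-D3(BJ)/def2-SVP, in electronic energy, moves the barrier, counted from the separated molecules, by 0.4 kcal/mol: the two values count as about the same.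

Where does the step end? The calculation closes it with a -75.4 kcal/mol reaction energy between the separate, relaxed molecules of the two sides, in electronic energy at B3LYP-D3(BJ)/def2-SVP in the gas phase.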